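`c1coc([C@H:3]2[C@H:5]3[CH:10]=[CH:4][C@H:6]([CH:7]=[CH:1]3)[CH2:11]2)c1`

A: Start with the drawn structures. The furan ring sits on C3, and C3 is bonded to the bridgehead C5. The other neighbour of C3 in the bicycle is C11, a methylene carbon, and C11 is bonded to the other bridgehead, C6.

B: And what spans the two bridgeheads besides that?

A: Two alkene bridges, C10-C4 and C7-C1. Here is the step as drawn: `c1coc([C@H:3]2[C@H:5]3[CH:10]=[CH:4][C@H:6]([CH:7]=[CH:1]3)[CH2:11]2)c1>>[cH:4]1[cH:10][cH:5][cH:1][cH:7][cH:6]1.c1coc([CH:3]=[CH2:11])c1`

B: Then which bonds have to go?

A: C5-C3 breaks and C6-C11 breaks, and C11-C3 rises to a double bond. The furan ring ends up carrying a vinyl group, and C1, C5, C10, C4, C6 and C7 end up as the six carbons of benzene.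

A: As drawn, from left to right, this step is a retro-Diels-Alder loss of an alkene from a bicyclooctadiene to an arene.

B: Where were the structures found?

A: The saddle point and the minima on both sides were optimised at B3LYP-D3(BJ)/def2-SVP. Every other level is a single point on those geometries.

B: So two things are open. How high is the barrier at that level, and what does each of the other levels give for this same saddle point?

A: Take the home level to begin with. What follows is electronic energy at B3LYP-D3(BJ)/def2-SVP in the gas phase wherever nothing else is named, with each barrier counted from the reactant at its lowest located minimum. For this step the calculation finds a barrier in electronic energy above the reactant at its lowest located minimum at B3LYP-D3(BJ)/def2-SVP in the gas phase that comes to 23.1 kcal/mol. Beside it stands a reaction energy in electronic energy between the separate, relaxed molecules of the two sides at B3LYP-D3(BJ)/def2-SVP in the gas phase that comes to -10.2 kcal/mol.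

B: What comes out with the same basis set and B3LYP/def2-SVP?

A: That single point has a barrier in electronic energy above the reactant at its lowest located minimum at B3LYP/def2-SVP//B3LYP-D3(BJ)/def2-SVP in the gas phase that comes to 23.9 kcal/mol. Set against B3LYP-D3(BJ)/def2-SVP, B3LYP/def2-SVP//B3LYP-D3(BJ)/def2-SVP moves the barrier, counted from the reactant at its lowest located minimum, by 0.8 kcal/mol, which counts as about the same, both in electronic energy in the gas phase. For the two sides it has a reaction energy in electronic energy between the separate, relaxed molecules of the two sides at B3LYP/def2-SVP//B3LYP-D3(BJ)/def2-SVP in the gas phase that comes to -19.5 kcal/mol.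

B: Now one basis set after another. What about B3LYP-D3(BJ)/6-31G(d)?

A: Here the calculation arrives at a barrier in electronic energy above the reactant at its lowest located minimum at B3LYP-D3(BJ)/6-31G(d)//B3LYP-D3(BJ)/def2-SVP in the gas phase that comes to 23.0 kcal/mol. Set against B3LYP-D3(BJ)/def2-SVP, B3LYP-D3(BJ)/6-31G(d)//B3LYP-D3(BJ)/def2-SVP moves the barrier, counted from the reactant at its lowest located minimum, by 0.1 kcal/mol, which counts as about the same, both in electronic energy in the gas phase. The reaction comes with a reaction energy in electronic energy between the separate, relaxed molecules of the two sides at B3LYP-D3(BJ)/6-31G(d)//B3LYP-D3(BJ)/def2-SVP in the gas phase that comes to -10.1 kcal/mol.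

B: And B3LYP-D3(BJ)/def2-TZVP?

A: The same saddle point then stands at a barrier in electronic energy above the reactant at its lowest located minimum at B3LYP-D3(BJ)/def2-TZVP//B3LYP-D3(BJ)/def2-SVP in the gas phase that comes to 21.2 kcal/mol. Set against B3LYP-D3(BJ)/def2-SVP, B3LYP-D3(BJ)/def2-TZVP//B3LYP-D3(BJ)/def2-SVP lowers the barrier, counted from the reactant at its lowest located minimum, by 1.9 kcal/mol, both in electronic energy in the gas phase. Benzene and the vinylfuran lie at a reaction energy in electronic energy between the separate, relaxed molecules of the two sides at B3LYP-D3(BJ)/def2-TZVP//B3LYP-D3(BJ)/def2-SVP in the gas phase that comes to -16.0 kcal/mol.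

B: That leaves two other functionals on the same basis set. What does PBE0-D3(BJ)/def2-TZVP give?

A: Its single point yields a barrier in electronic energy above the reactant at its lowest located minimum at PBE0-D3(BJ)/def2-TZVP//B3LYP-D3(BJ)/def2-SVP in the gas phase that comes to 27.7 kcal/mol. Set against B3LYP-D3(BJ)/def2-SVP, PBE0-D3(BJ)/def2-TZVP//B3LYP-D3(BJ)/def2-SVP raises the barrier, counted from the reactant at its lowest located minimum, by 4.6 kcal/mol, both in electronic energy in the gas phase. For the two sides there is a reaction energy in electronic energy between the separate, relaxed molecules of the two sides at PBE0-D3(BJ)/def2-TZVP//B3LYP-D3(BJ)/def2-SVP in the gas phase that comes to -4.3 kcal/mol.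

B: And the last one, M06-2X/def2-TZVP?

A: There the computed saddle point lies at a barrier in electronic energy above the reactant at its lowest located minimum at M06-2X/def2-TZVP//B3LYP-D3(BJ)/def2-SVP in the gas phase that comes to 28.6 kcal/mol. Set against B3LYP-D3(BJ)/def2-SVP, M06-2X/def2-TZVP//B3LYP-D3(BJ)/def2-SVP raises the barrier, counted from the reactant at its lowest located minimum, by 5.5 kcal/mol, both in electronic energy in the gas phase. The step as drawn closes with a reaction energy in electronic energy between the separate, relaxed molecules of the two sides at M06-2X/def2-TZVP//B3LYP-D3(BJ)/def2-SVP in the gas phase that comes to -7.9 kcal/mol.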